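One bond has to break and none has to form in `O=[C:3]1[CH:1]=[C:5](c2cccnc2)[CH2:9]1>>O=[C:3]=[CH:1][C:5](c1cccnc1)=[CH2:9]`: C3-C9 is lost. On the left, C3, C1, C5 and C9 make up a four-membered ring. C3 carries the carbonyl oxygen, C1 carries one hydrogen and is drawn double-bonded to C5, C5 carries the pyridine ring, and C9 is a methylene carbon joined to both C5 and C3. With C3-C9 gone, the ring is open and the four carbons form a chain. C3-C1 rises to a double bond, and C3 then stands between C1 and the oxygen with a double bond to each. C5-C9 rises to a double bond, which leaves a methylene end on C5. C1-C5 drops to a single bond. The pyridine ring stays on C5 on both sides of the arrow, and the oxygen stays on C3. As drawn, from left to right, this step is an electrocyclic ring opening of a cyclobutenone to a vinylketene.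

The saddle point and the minima on both sides were optimised at B3LYP-D3(BJ)/def2-SVP, and every other level that appears here is a single point on those structures. How high is the barrier at the level of the geometry? What number does each of the other levels give for the same saddle point? And what reaction energy belongs to each level? The setting, unless another is named: electronic energy, B3LYP-D3(BJ)/def2-SVP, the gas phase; a barrier is measured from the reactant at its lowest located minimum. To pass the saddle point, the reactant must cross a 25.2 kcal/mol barrier at B3LYP-D3(BJ)/def2-SVP in the gas phase, in electronic energy, above the reactant at its lowest located minimum. Between the two ends of the step stands a reaction energy of 0.0 kcal/mol at B3LYP-D3(BJ)/def2-SVP in the gas phase, in electronic energy, between the reactant and the product, each at its lowest located minimum.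

The first single point removes the dispersion term and keeps the basis set, and it comes to a 25.9 kcal/mol barrier at B3LYP/def2-SVP//B3LYP-D3(BJ)/def2-SVP in the gas phase, in electronic energy, above the reactant at its lowest located minimum. For the two ends, the same single point has a reaction energy of 1.2 kcal/mol at B3LYP/def2-SVP//B3LYP-D3(BJ)/def2-SVP in the gas phase, in electronic energy, between the reactant and the product, each at its lowest located minimum. At B3LYP-D3(BJ)/def2-SVP, in electronic energy, the D3(BJ) dispersion term moves the barrier, counted from the reactant at its lowest located minimum, by 0.7 kcal/mol, which counts as about the same.

The second single point puts another functional on the same basis set, and the saddle point then stands at a 30.0 kcal/mol barrier at ωB97X-D/def2-SVP//B3LYP-D3(BJ)/def2-SVP in the gas phase, in electronic energy, above the reactant at its lowest located minimum. The two ends of the step are separated by a reaction energy of 4.1 kcal/mol at ωB97X-D/def2-SVP//B3LYP-D3(BJ)/def2-SVP in the gas phase, in electronic energy, between the reactant and the product, each at its lowest located minimum. With B3LYP-D3(BJ)/def2-SVP as the reference, ωB97X-D/def2-SVP//B3LYP-D3(BJ)/def2-SVP gives a barrier, counted from the reactant at its lowest located minimum, that is 4.8 kcal/mol higher, in electronic energy in the gas phase.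

The final single point changes both functional and basis set, and it arrives at a 27.2 kcal/mol barrier at M06-2X/def2-TZVP//B3LYP-D3(BJ)/def2-SVP in the gas phase, in electronic energy, above the reactant at its lowest located minimum. Its figure for the two ends is a reaction energy of -0.8 kcal/mol at M06-2X/def2-TZVP//B3LYP-D3(BJ)/def2-SVP in the gas phase, in electronic energy, between the reactant and the product, each at its lowest located minimum. With B3LYP-D3(BJ)/def2-SVP as the reference, M06-2X/def2-TZVP//B3LYP-D3(BJ)/def2-SVP gives a barrier, counted from the reactant at its lowest located minimum, that is 2.0 kcal/mol higher, in electronic energy in the gas phase.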